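The bonds to settle in `C[Si](C)(C)C[S@:1]([CH2:7][CH:2]=[CH2:9])=[O:8]>>C[Si](C)(C)C[S:1][O:8][CH2:9][CH:2]=[CH2:7]` are these: C9-O8 has to be made and C7-S1 has to be broken. As drawn, from left to right, this step is a [2,3]-sigmatropic rearrangement of an allylic sulfoxide or selenoxide (the Mislow-Evans type).

The reactant `[CH2:9]=[CH:2][CH2:7][S@:1](=[O:8])C[Si](C)(C)C` is a sulfoxide with S1 at its centre. Three groups stand on S1: O8, drawn with a double bond to sulfur; an allyl chain, attached through its methylene carbon C7; and a trimethylsilylmethyl group. This third group is a methylene carbon carrying a silicon atom with three methyl groups, so the silicon stands one carbon away from S1. As drawn, neither that methylene carbon nor the silicon takes part in a bond change. S1 also has a defined configuration in the drawing. The allyl chain runs from C7 to C2, which bears one hydrogen, and ends at C9, a terminal methylene joined to C2 by the double bond. O8 and C9 have no bond between them in the reactant; the path that links them runs through S1, C7 and C2.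

C7-S1 breaks and C9-O8 forms. C9-C2 drops to a single bond, C2-C7 rises to a double bond, and S1-O8 drops to a single bond. At the saddle point, S1, O8, C9, C2 and C7 form a ring of five atoms. In the product `[CH2:7]=[CH:2][CH2:9][O:8][S:1]C[Si](C)(C)C`, S1 has two neighbours, O8 and the carbon of the silicon-bearing methylene group. O8 now bears the allyl chain through C9, and C7 is the new terminal methylene.

Barriers from the reactant at its lowest located minimum, in electronic energy, in the gas phase, on geometries optimised at B3LYP-D3(BJ)/def2-SVP. Between B3LYP/def2-SVP and B3LYP-D3(BJ)/def2-SVP this step's barrier moves by -0.8 kcal/mol: from 16.5 kcal/mol to 15.7 kcal/mol. That move has a median of -0.8 kcal/mol in its class (99 steps computed alike) and runs from -1.5 kcal/mol to +0.1 kcal/mol in eight of ten: this step lies inside that span. In eight of ten or more of these steps the class's median, added to the barrier at B3LYP/def2-SVP, gave the barrier at B3LYP-D3(BJ)/def2-SVP to within 0.9 kcal/mol: on a next step of the class computed alike allow for that much. For this step too the sum came within the allowance: 15.7 kcal/mol, 0.0 kcal/mol from its barrier at B3LYP-D3(BJ)/def2-SVP; without the median added the miss is 0.8 kcal/mol; this step is itself among the 99 steps counted. This step's barrier is better taken from ωB97M-V/def2-TZVP, which on the same geometries gives 28.4 kcal/mol.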